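Look at what sits on the reacting atoms in `C#[C:9][C:8](C)(O)[N:1]=[C:3]=O>>C#[C:9][C:3](=O)/[N:1]=[C:8](\C)O`: C8 carries a methyl group, a hydroxyl group, the nitrogen N1 and the alkyne carbon C9, while C3 is the central carbon of an isocyanate group, double-bonded to N1 and to its oxygen. Its class: steps of two public data sets, computed anew, in which bonds between the same elements form, break and change their order in the same pattern.

What kind of molecule do you have on the left? It is a single open-chain molecule with four different groups on C8: the methyl group, the hydroxyl group, the ethynyl group, whose inner carbon is C9, and the isocyanate group, attached through N1. The carbon-carbon triple bond is drawn the same on both sides, and so is the terminal hydrogen on it. You are looking at one molecule turning into one molecule, with no partner coming in.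

Now, which bonds change? Read the labels across the arrow and you find that C8-C9 breaks and C3-C9 forms. The ethynyl group has changed its carbon, from C8 to C3, with N1 standing between those two carbons. What happens on the nitrogen? C8-N1 rises to a double bond, and C3-N1 drops to a single bond.

How many atoms take part in this shift? Four of them: C3, C9, C8 and N1. At the saddle point these reacting atoms form a ring of four atoms.

What is new in the product? C3 now bears the ethynyl group as a carbonyl carbon, and C8 is now an imine carbon that keeps its methyl and hydroxyl groups.

Gas phase, electronic energies, barriers from the minimum at the reactant end of the path; the geometries come from B3LYP-D3(BJ)/def2-SVP. This step's barrier reads 57.3 kcal/mol at M06-2X/def2-TZVP and 55.0 kcal/mol at ωB97M-V/def2-TZVP, a move by -2.3 kcal/mol. Its class, 135 steps computed alike, has a median of +0.7 kcal/mol for that change, with eight of ten from -1.7 kcal/mol to +2.5 kcal/mol: this step lies under the lower end of that span. For a next step of this class computed alike: add the class's median to the barrier at M06-2X/def2-TZVP and allow for 2.4 kcal/mol: in eight of ten or more of these steps the sum lay that near the barrier at ωB97M-V/def2-TZVP. On this step itself 57.3 kcal/mol with the median added gives 58.0 kcal/mol, 3.0 kcal/mol from the 55.0 kcal/mol at ωB97M-V/def2-TZVP: outside that allowance; with nothing added the two barriers lie 2.3 kcal/mol apart; this step is one of the 135 steps counted.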